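`O=[C:9]1[C@@H:5]2C[C@@H](c3c(F)c(F)c(F)c(F)c3F)[C@@H:4]([CH:3]=[CH:7]2)[O:6]1`

Notes to self on this step. Reading the drawn reactant atom by atom: C4 carries the ring oxygen O6, the alkene carbon C3 and the carbon that bears the pentafluorophenyl group. C5 carries the carbonyl carbon C9, the other alkene carbon C7 and a methylene group. C9 has its carbonyl oxygen and O6 on it, so C9 and O6 make up an ester group that bridges C4 and C5 across a carbon ring. The methylene group is bonded to the carbon with the pentafluorophenyl group, which closes that ring.

The reaction as drawn: `O=[C:9]1[C@@H:5]2C[C@@H](c3c(F)c(F)c(F)c(F)c3F)[C@@H:4]([CH:3]=[CH:7]2)[O:6]1>>O=[C:9]=[O:6].Fc1c(F)c(F)c([C@@H]2C[CH:5]=[CH:7][CH:3]=[CH:4]2)c(F)c1F`.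

As drawn, from left to right, this step is a retro-Diels-Alder loss of carbon dioxide from the bicyclic adduct of a 2-pyrone and an alkene.

C4-O6 breaks and C5-C9 breaks. C5-C7 rises to a double bond, C3-C4 rises to a double bond and C7-C3 drops to a single bond. O6-C9 rises to a double bond as well.

From these structures the forecaster reasoned that nothing else would change, so it expected one transition state with no intermediate. The forecaster expected C4-O6 to lengthen first, with C5-C9 to follow. The forecaster reasoned that this carbon-oxygen bond would be polar and weaker than the carbon-carbon bond to the carbonyl carbon. The forecaster thought that stretching it would build positive character at C4, and it expected the neighbouring alkene to stabilise that charge. It also expected the departing fragment to be carboxylate-like. The forecaster judged the loss of carbon dioxide to be strongly exergonic, so it expected the transition state to sit roughly midway. The forecaster judged that the pentafluorophenyl group would have only a small influence, and it expected no group here to lower the barrier much.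

Now the path, from the reactant end. What follows is electronic energy at B3LYP-D3(BJ)/def2-SVP in the gas phase wherever nothing else is named, with each barrier counted from the minimum at the reactant end of the path. Bond orders are Wiberg bond orders in the IAO basis.

The two bonds to watch are C5-C9 and C4-O6. 27% into the stretch of the path in which the bonds change, the electronic energy at B3LYP-D3(BJ)/def2-SVP in the gas phase stands at 23.9 kcal/mol above the minimum at the reactant end of the path; C5-C9 is 1.58 Å long (bond order 0.86), C4-O6 is 1.93 Å long (0.60).

Where does the transition state lie? The transition state lies at 51% of the stretch of the path in which the bonds change.

Again C5-C9 and C4-O6, at that spot. 51% into the stretch of the path in which the bonds change, the electronic energy at B3LYP-D3(BJ)/def2-SVP in the gas phase stands at 31.7 kcal/mol above the minimum at the reactant end of the path; C5-C9 is 1.77 Å long (bond order 0.61), C4-O6 is 2.19 Å long (0.27).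

And do C5-C9 and C4-O6 change together or one after the other? C4-O6 is half changed at 38% of the stretch of the path in which the bonds change, and C5-C9 is half changed at 60% of that stretch. The blind forecast that C4-O6 would change before C5-C9 along the path holds: along the path C5-C9 lags behind C4-O6.

Next, the place of the saddle point on the way. The blind forecast that the transition state would be central holds: judged by how far the bond changes have come at the transition state, 53% on average (under 40% early, over 60% late), the transition state is central; the per cent of the stretch says where it lies on the way, which is another measure. The blind forecast that the path would run in one stage holds: the path runs in one stage.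

Now the height. The calculation gives a barrier in electronic energy above the minimum at the reactant end of the path at ωB97M-V/def2-TZVP//B3LYP-D3(BJ)/def2-SVP in the gas phase that comes to 38.4 kcal/mol. The path's own energies give a barrier in electronic energy above the minimum at the reactant end of the path at B3LYP-D3(BJ)/def2-SVP in the gas phase that comes to 31.7 kcal/mol. The blind forecast of 32.0 kcal/mol for the barrier in electronic energy above the minimum at the reactant end of the path at B3LYP-D3(BJ)/def2-SVP in the gas phase came out 0.3 kcal/mol too high, which counts as a hit.

Lastly, the point at 51% of the stretch of the path in which the bonds change is not the path's end: its energy stands 40.3 kcal/mol above the minimum at the product end of the path. The calculation finds a reaction energy of -8.6 kcal/mol in electronic energy between the minima at the two ends of the path at B3LYP-D3(BJ)/def2-SVP in the gas phase.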